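`[RhH2+:3]<-1(<-[P:4](C)(C)C)(<-[CH:5](=[CH2:1]1)[C@H](CCC(N1CCC[C@@H](C(=O)OC)C1)=O)N)(<-[OH]C)<-[P:6](C)(C)C>>[RhH+:3](<-[P:4](C)(C)C)(<-[P:6](C)(C)C)([C@@H:5]([C@@H](N)CCC(=O)N1CCC[C@H](C1)C(=O)OC)[CH3:1])<-[OH]C`

Start at the methyl ester on the piperidine ring. The ring nitrogen carries an amide, and from the amide carbonyl a chain of methylene groups runs to a carbon bearing a free amine. That carbon holds C5, and C5 joins the terminal C1 in an alkene, which sits side-on on Rh3. The drawing shows an insertion of an alkene into one rhodium-hydrogen bond of a cationic dihydride. At the start Rh3 carries two trimethylphosphine ligands and methanol. Both energies and geometries were produced by a neural network potential named OrbMol v2. The whole bears one positive charge overall, and no counterion was included. One arrangement of the ligands was computed. Rh3 also keeps its unnamed hydrogen from the first drawing to the last, while H3 travels to C1 and C5 stays on the metal. C1-H3 forms while Rh3-H3 and Rh3-C1 turn into an agostic contact.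

Does the alkene have to turn before H3 can reach C1? The alkene starts lined up with the bond from Rh3 to H3, so no turn is in the barrier. How far does the metal let go of H3, and what becomes of its hold on C1? Rh3-H3 is 1.57 Å in the starting form, 1.61 Å at the top of the barrier and 1.85 Å in the final form. At the top of the barrier Rh3-C1 is 2.24 Å; it is 2.29 Å in the starting form and 2.32 Å in the final form. Which way does H3 swing as it moves? The angle Rh3-H3-C1 runs from 71° in the starting form to about 90° at the top of the barrier and to 98° in the final form. What happens to the alkene bond itself? In the starting form C5-C1 is 1.37 Å, at the top of the barrier 1.42 Å, in the final form 1.50 Å. How does the carbon left on the metal settle? Rh3-C5 moves from 2.17 Å at the top of the barrier to 2.07 Å in the final form. And the two phosphines across the metal? Rh3-P6 is 2.36 Å at the top of the barrier, against 2.42 Å in the starting form and 2.26 Å in the final form. Rh3-P4 runs from 2.27 Å in the starting form to 2.32 Å at the top of the barrier and to 2.38 Å in the final form. Where does H3 finish? In the final form C1-H3 comes to 1.18 Å. At the end H3 and C1 are held by Rh3 in an agostic contact that is not drawn. No length is given for C1-H3 in the transition state, where the method is less sure.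

What does the whole move cost? OrbMol v2 was fitted to ωB97M-V/def2-TZVPD; a small network taught at this level on similar steps corrected its electronic energies. Zero-point energy is not part of the electronic energies, while a hydrogen moves in this step. Barriers count from the first minimum, as gas-phase electronic energy. The step takes a climb of 3.1 kcal/mol to the saddle point. The barrier belongs to one initial conformer. The end lies 4.0 kcal/mol below the start. This is one step of the cycle, from a complex treated as formed.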